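`Br[C:5]([CH:7]=[CH2:9])=[CH2:3].c1cncc(C[CH:4]=[O:1])c1`

What happens to this ring closure when the bromo group on C5 of the diene is replaced by a formyl group?

That replacement is the single change, so let us start there. The bromo member begins from the diene `C=CC(=C)Br`, the formyl member from the diene `C=CC(=C)C=O`, and each meets the same aldehyde, `O=CCc1cccnc1`. With the atoms labelled, the bromo member is drawn as `Br[C:5]([CH:7]=[CH2:9])=[CH2:3].c1cncc(C[CH:4]=[O:1])c1>>Br[C:5]1=[CH:7][CH2:9][O:1][C@@H:4](Cc2cccnc2)[CH2:3]1`. The formyl member is drawn as `O=C[C:5]([CH:7]=[CH2:9])=[CH2:3].c1cncc(C[CH:4]=[O:1])c1>>O=C[C:5]1=[CH:7][CH2:9][O:1][C@@H:4](Cc2cccnc2)[CH2:3]1`.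

Read the drawings atom by atom. Two bonds form: C3-C4, from a diene end to the aldehyde carbon, and C9-O1, from the other diene end to the aldehyde oxygen. C4-O1 drops to a single bond, and so do C3-C5 and C7-C9, while C5-C7 rises to a double bond. A six-membered ring closes.

Now place the group. C5 is no end of either new bond, yet it belongs to the new ring and is bonded directly to C3, an atom that gains a bond. C7 stands between C5 and C9. That leaves some open questions. How high is the barrier in each member? How far has C3-C4 come at the transition state, right beside the group? How far has C9-O1 come, at the other end of the diene? And where does each reaction end?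

Energies need a convention: unless the sentence names something else, read every energy as electronic energy at ωB97M-V/def2-TZVP on geometries from B3LYP-D3(BJ)/def2-SVP in the gas phase and every barrier as measured from the separated molecules. For this pair, going from the bromo member to the formyl member lowers the barrier in electronic energy above the separated molecules at ωB97M-V/def2-TZVP//B3LYP-D3(BJ)/def2-SVP in the gas phase by 1.4 kcal/mol, from 23.7 kcal/mol to 22.3 kcal/mol.

Next, look at the saddle point of each member, where the reacting atoms form a ring of six atoms, endo in both. The group stands on C5, and C5 is bonded to C3. The bond to ask about now is C3-C4, and then C9-O1. To speak of their progress we need a scale: the bond orders are of Wiberg's kind, in the IAO basis, at B3LYP-D3(BJ)/def2-SVP. In the calculation, the two members are about the same in the mean share of their change in bond order that the two forming bonds have made, the share of its change in bond order that C3-C4 has made, the share of its change in bond order that C9-O1 has made and the synchronicity, all at the transition state.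

Where on the path does the saddle point sit? Here, the transition state is central in both members.

Then the end of the path. The bromo member arrives at `Br[C:5]1=[CH:7][CH2:9][O:1][C@@H:4](Cc2cccnc2)[CH2:3]1`, the formyl member at `O=C[C:5]1=[CH:7][CH2:9][O:1][C@@H:4](Cc2cccnc2)[CH2:3]1`, each with its group still on C5, now a ring carbon. Set side by side, the reaction energy in electronic energy between the separate, relaxed molecules of the two sides at ωB97M-V/def2-TZVP//B3LYP-D3(BJ)/def2-SVP in the gas phase for the formyl member, -32.8 kcal/mol, is lower than that for the bromo member, -30.4 kcal/mol.

To see how far the effect hangs on the method, set a second pair of barriers beside the one above: the barrier in electronic energy above the separated molecules at B3LYP-D3(BJ)/def2-SVP in the gas phase for the bromo member, 17.6 kcal/mol, is higher than that for the formyl member, 15.0 kcal/mol.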